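`C/[CH:4]=[CH:9]/[CH2:6][SiH2:1]C1CCCC1`

The bonds at stake are Si1-C4, which forms, and Si1-C6, which breaks, in the reaction `C/[CH:4]=[CH:9]/[CH2:6][SiH2:1]C1CCCC1>>C[C@H:4]([CH:9]=[CH2:6])[SiH2:1]C1CCCC1`. The step drawn here, read from left to right, is a 1,3-silyl shift of an allylsilane. On the left, Si1 carries two hydrogens, a cyclopentyl ring and the methylene carbon C6; C6 is joined to C9, and C9 is double-bonded to C4, which bears a methyl group. On the right, Si1 stands on C4, which keeps its methyl group, and C6 is the terminal carbon of a vinyl group. C6-C9 gains double-bond character, and C9-C4 drops to a single bond. The cyclopentyl ring of five carbons is drawn alike on both sides. The silicon group thus travels from one end of the chain C6, C9, C4 to the other.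

How high is the saddle point between these two structures? Does one number describe it, or does the answer depend on the kind of energy quoted? From which point is the climb counted? And where does the step lead?

A convention comes first: the level is ωB97M-V/def2-TZVP//B3LYP-D3(BJ)/def2-SVP in the gas phase and the energies are given in electronic energy, unless something else is named; a barrier is counted from the reactant at its lowest located minimum. The bare electronic energy is the place to start, and here the calculation finds a barrier in electronic energy above the reactant at its lowest located minimum at ωB97M-V/def2-TZVP//B3LYP-D3(BJ)/def2-SVP in the gas phase that comes to 47.1 kcal/mol.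

Zero-point energy is the vibrational energy that a molecule retains in its lowest vibrational state. With that term included, the climb stands as a barrier in electronic energy with zero-point energy above the reactant at its lowest located minimum at ωB97M-V/def2-TZVP//B3LYP-D3(BJ)/def2-SVP in the gas phase that comes to 45.9 kcal/mol. As a shift, going from electronic energy to electronic energy with zero-point energy at B3LYP-D3(BJ)/def2-SVP in the gas phase lowers the barrier, counted from the reactant at its lowest located minimum, by 1.2 kcal/mol.

Thermal terms come next, and enthalpy gives a barrier in enthalpy above the reactant at its lowest located minimum at ωB97M-V/def2-TZVP//B3LYP-D3(BJ)/def2-SVP in the gas phase that comes to 45.6 kcal/mol. In the same terms, going from electronic energy to enthalpy at B3LYP-D3(BJ)/def2-SVP in the gas phase lowers the barrier, counted from the reactant at its lowest located minimum, by 1.5 kcal/mol. Free energy is the next kind along, with a barrier in free energy (harmonic, 1 atm) above the reactant at its lowest located minimum at ωB97M-V/def2-TZVP//B3LYP-D3(BJ)/def2-SVP in the gas phase that comes to 46.9 kcal/mol. As a shift, going from electronic energy to free energy (harmonic, 1 atm) at B3LYP-D3(BJ)/def2-SVP in the gas phase moves the barrier, counted from the reactant at its lowest located minimum, by 0.2 kcal/mol, which counts as about the same. The treatment of low modes is the next choice, and it yields a barrier in free energy (low modes after Grimme, 1 atm) above the reactant at its lowest located minimum at ωB97M-V/def2-TZVP//B3LYP-D3(BJ)/def2-SVP in the gas phase that comes to 46.5 kcal/mol. Likewise, going from electronic energy to free energy (low modes after Grimme, 1 atm) at B3LYP-D3(BJ)/def2-SVP in the gas phase moves the barrier, counted from the reactant at its lowest located minimum, by 0.6 kcal/mol, which counts as about the same. A change of standard state then yields a barrier in free energy (harmonic, 1 M) above the reactant at its lowest located minimum at ωB97M-V/def2-TZVP//B3LYP-D3(BJ)/def2-SVP in the gas phase that comes to 46.9 kcal/mol. Its counterpart with the other treatment of low modes is a barrier in free energy (low modes after Grimme, 1 M) above the reactant at its lowest located minimum at ωB97M-V/def2-TZVP//B3LYP-D3(BJ)/def2-SVP in the gas phase that comes to 46.5 kcal/mol.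

So far the zero of the count has stayed in one place. The path has a reactant end of its own, and the minimum there offers a second starting point. The calculation has a barrier in electronic energy above the minimum at the reactant end of the path at ωB97M-V/def2-TZVP//B3LYP-D3(BJ)/def2-SVP in the gas phase that comes to 46.3 kcal/mol.

The step closes with a reaction energy in electronic energy between the minima at the two ends of the path at ωB97M-V/def2-TZVP//B3LYP-D3(BJ)/def2-SVP in the gas phase that comes to 3.2 kcal/mol. The geometry method gives a reaction energy in electronic energy between the minima at the two ends of the path at B3LYP-D3(BJ)/def2-SVP in the gas phase that comes to 3.7 kcal/mol.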